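`O=C(C(c1c[nH]c2[c:5](ncc(OC)c21)[Cl:6])=O)N1C[C@@H]2[C@H](C1)CN(C(c1ccccc1)=O)C2.C(C)C[NH2:9]`

Two bonds are at stake, C5-N9 and C5-Cl6, in this reaction: `O=C(C(c1c[nH]c2[c:5](ncc(OC)c21)[Cl:6])=O)N1C[C@@H]2[C@H](C1)CN(C(c1ccccc1)=O)C2.C(C)C[NH2:9]>>N1(C(=O)C(=O)c2c[nH]c3[c:5]([NH2+:9]CCC)ncc(OC)c23)C[C@H]2[C@@H](C1)CN(C(c1ccccc1)=O)C2.[Cl-:6]`.

As drawn, the step is an attack of a neutral amine at a heteroaryl carbon that bears chlorine.

C5 of the substrate is a ring carbon bonded to a ring nitrogen and to Cl6, and N9 is the nitrogen of the propylamine. C5-N9 forms and C5-Cl6 breaks. In the product N9 carries a positive formal charge, and Cl6 is a chloride ion with a negative formal charge.

How high is the barrier of this step, and can one number say it? For the height, gas-phase electronic energy is meant, counted from the separated molecules, where nothing else is named. Both energies and geometries are those of OrbMol v2, which is a neural network potential. The calculation gives this step a 28.4 kcal/mol barrier above the separated molecules, in electronic energy. The path started from one initial conformer.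

What becomes of that barrier when the kind of energy changes? The next kind to place is free energy, with the low modes treated after Grimme. In that treatment each vibration's entropy lies between that of a harmonic oscillator and that of a free rotor, the softer the vibration the closer to the rotor, while zero-point energy and enthalpy stay harmonic. In free energy (low modes after Grimme, 1 atm and 298 K), the barrier counted from the separated molecules lies 14.6 kcal/mol higher than in electronic energy. The same saddle point carries a 43.0 kcal/mol barrier above the separate molecules, in free energy.

From where is a barrier of two partners counted? The separate molecules give one zero, and the minimum that the two partners form gives the other. The electronic barrier is 8.7 kcal/mol higher from the two partners' complex than from the separated molecules. For the same saddle point the calculation shows a 37.1 kcal/mol barrier above the partners' complex, in electronic energy. In free energy the count comes to a 38.1 kcal/mol barrier above the complex of the two partners, in free energy.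

Where does the step lead? The step has a -14.5 kcal/mol reaction energy between the minima at either end, the products staying together as an ion pair (the zero here is the complex, not the isolated molecules), in electronic energy. The potential imitates ωB97M-V in def2-TZVPD. To match DFT on similar steps, the energy of the saddle point was lowered by three tenths of a kcal/mol.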